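`C=C/[CH:3]=[N+:2](/C)[O-:7].CO[C:8](C)=[CH2:4]>>C=C[C@@H:3]1[N:2](C)[O:7][C@@:8](C)(OC)[CH2:4]1`

`C=C/[CH:3]=[N+:2](/C)[O-:7].C[C:8](CO)=[CH2:4]>>C=C[C@@H:3]1[N:2](C)[O:7][C@@:8](C)(CO)[CH2:4]1`

One class holds both reactions shown: taken from left to right as drawn, either one is a 1,3-dipolar cycloaddition of a nitrone to an alkene.

The single change between the two structures is the group on C8: a methoxy group in the methoxy member, a hydroxymethyl group in the hydroxymethyl member. On the left-hand side of each reaction stand two separate molecules. One is the same nitrone in both members: C3 is double-bonded to N2 and carries a vinyl group, while N2 carries a methyl group and O7, with a positive formal charge on N2 and a negative one on O7. The other is the alkene, a methylene end C4 double-bonded to C8, which carries a methyl group and the varied group. On the right-hand side of each reaction stands one molecule with a five-membered ring of C3, N2, O7, C8 and C4. Two bonds are new there: C3-C4 forms and O7-C8 forms. C3-N2 drops to a single bond, C4-C8 drops to a single bond, and the two formal charges are gone. The varied group stands on C8 on both sides, an atom whose bonds change. In the methoxy member its oxygen is bonded to C8; in the hydroxymethyl member its carbon is bonded to C8, and its oxygen is bonded to that carbon.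

Both reaction energies are defined alike: the difference between the separate, relaxed molecules of the two sides, with the left-hand side subtracted; the four reaction energies are computed at B3LYP-D3(BJ)/def2-SVP for the gas phase; lower means further towards the negative; at 1.0 kcal/mol or less apart, two reaction energies are too close to call; the structures of reactants and products were optimised once, at B3LYP-D3(BJ)/def2-SVP, and their harmonic frequencies come from that level too; a molecule's zero-point-corrected energy takes in, beside the electronic energy, the energy that its harmonic vibrations keep at absolute zero. In electronic energy the reaction energy of the methoxy member is -26.3 kcal/mol and that of the hydroxymethyl member -28.3 kcal/mol: a difference of 2.0 kcal/mol, and the hydroxymethyl member lies lower. In the zero-point-corrected energy, -22.8 kcal/mol is computed as the reaction energy of the methoxy member, -24.3 kcal/mol as that of the hydroxymethyl member: the hydroxymethyl member is lower in reaction energy by 1.5 kcal/mol. Subtracting the methoxy member's reaction energy from the hydroxymethyl member's gives the energy of a formal exchange: the hydroxymethyl member's reaction forwards, the methoxy member's backwards. The step from electronic energy to the zero-point-corrected energy changes the reaction energy of the methoxy member by +3.5 kcal/mol and that of the hydroxymethyl member by +4.0 kcal/mol; the difference between the two changes by 0.5 kcal/mol, from -2.0 kcal/mol to -1.5 kcal/mol. From 654 reactions of this class 542 pairs were formed and counted: the median sizes are 4.2 kcal/mol for the shift of a reaction energy and 0.3 kcal/mol for the change of a difference; in eight pairs out of ten the change stays at 0.5 kcal/mol or less; a lower member is named in electronic energy in 389 pairs; in the zero-point-corrected energy that member stays lower in 383, gives way in none, and the call is too close in 6; this pair is one of the pairs counted for the class. Looking ahead to the next pair of this class, take the difference as it stands in electronic energy and use that value in the zero-point-corrected energy: eight pairs out of ten stay within 0.5 kcal/mol; of the 389 ranked pairs the ranking survives in 383; single reaction energies are shifted at least twice as much, 4.2 kcal/mol against 0.3 kcal/mol in the median; whether the harmonic treatment is right in itself, these counts do not say. The rule, applied to this pair, misses by 0.5 kcal/mol, within the 0.5 kcal/mol allowed; and the hydroxymethyl member keeps the lower reaction energy from electronic energy to the zero-point-corrected energy.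

How often such an estimate holds was counted on some computed cases of the class; for further cases it may hold less often.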